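`C[B:5](C)[C@@H:3]1[CH:9]=[CH:8][CH:4]=[C:2]1c1ccc(F)cc1`

A dimethylboryl group sits on C3 and a para-fluorophenyl group on its ring neighbour C2 in the reaction `C[B:5](C)[C@@H:3]1[CH:9]=[CH:8][CH:4]=[C:2]1c1ccc(F)cc1>>C[B:5](C)[C@:2]1(c2ccc(F)cc2)[CH:3]=[CH:9][CH:8]=[CH:4]1`. As drawn, from left to right, this step is a [1,5]-sigmatropic shift of a boryl group around a cyclopentadiene ring.

What is the reactant? The molecule `C[B:5](C)[C@@H:3]1[CH:9]=[CH:8][CH:4]=[C:2]1c1ccc(F)cc1` is a cyclopentadiene: a ring of five carbons, read round as C3, C9, C8, C4 and C2. C3 is its one saturated ring atom and bears the boron B5 and a hydrogen. The ring's double bonds are C8-C9 and C2-C4, joined through the single bond between C4 and C8. B5 bears two methyl groups and is bonded to three carbons in all. C2 bears the aryl group and no hydrogen, and the fluorine stands para to the ring on that aryl group. C4, C8 and C9 each bear one hydrogen.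

Which bonds to boron change? B5-C3 breaks and B5-C2 forms, so boron ends on the carbon directly bonded to its old site. The ring bond between C2 and C3 is drawn single in both structures. The hydrogen stays on C3, and the aryl group stays on C2.

What happens to the double bonds? C2-C4 drops to a single bond, and C8-C9 drops to a single bond. C3-C9 rises to a double bond, and C4-C8 rises to a double bond.

What is new in the product? In `C[B:5](C)[C:2]1(c2ccc(F)cc2)[CH:3]=[CH:9][CH:8]=[CH:4]1`, C2 is the saturated ring atom and bears both B5 and the para-fluorophenyl group, while C3 is a double-bonded ring carbon with hydrogen as its one substituent. The ring still holds five carbons.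

On geometries from B3LYP-D3(BJ)/def2-SVP throughout: electronic energies in the gas phase, with barriers from the reactant at its lowest located minimum. From M06-2X/def2-TZVP to ωB97M-V/def2-TZVP this step's barrier goes from 7.4 kcal/mol to 7.5 kcal/mol: by +0.1 kcal/mol. The class's own record, 38 steps computed alike: a median move of +0.7 kcal/mol, eight of ten from 0.0 kcal/mol to +0.9 kcal/mol: this step lies inside that span. What to allow for on a next step of this class computed alike: 0.7 kcal/mol around the barrier at M06-2X/def2-TZVP with the class's median added, as in eight of ten or more of these steps. This step's own sum, 8.1 kcal/mol, misses its barrier at ωB97M-V/def2-TZVP by 0.6 kcal/mol: within the allowance; taken as it is, the barrier at M06-2X/def2-TZVP misses that at ωB97M-V/def2-TZVP by 0.1 kcal/mol; this step is itself among the 38 steps counted.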